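What does a forecaster think first on seeing `C/[C:1](CC#N)=[S+:3]\[O-:9].c1coc([C:7]#[CH:5])n1>>C[C@:1]1(CC#N)[S:3][O:9][CH:5]=[C:7]1c1ncco1`? As drawn, from left to right, this step is a 1,3-dipolar cycloaddition of a sulfine (a thiocarbonyl oxide) to an alkyne. Partner A is `C/[C:1](CC#N)=[S+:3]\[O-:9]`, which bears C1, S3 and O9, and partner B is `[CH:5]#[C:7]c1ncco1`, which bears C5 and C7. In the drawing C1 carries a methyl group and a cyanomethyl group, C7 carries a heteroaromatic ring and C5 is the terminal alkyne carbon. The new ring closes through C1-C7 and O9-C5.

The forecaster thought first of the two ends of the dipole running from C1 through S3 to O9. It reasoned that the oxygen end would be the nucleophilic terminus. It argued that the heteroaromatic ring on C7 would polarize the triple bond and that the terminal carbon C5 would be the natural site of attack. The forecaster concluded that O9-C5 should be the more advanced of the two new bonds. C1 would become a quaternary centre. The forecaster reasoned that pyramidalizing that carbon would hold C1-C7 back, and it expected this bond to be the longer of the two at the transition state. The forecaster judged that an alkyne would be a poorer dipolarophile than an alkene and that the new quaternary centre would add to the cost of the climb. The forecaster reasoned that the heteroaryl ring and the reactive sulfine oxygen would offset this cost only partly. The forecaster reasoned that one bond moderately advanced and the other still long would put the transition state midway between reactant and product.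

What has to be known before any of this can be weighed? How close the reacting atoms stand at the saddle point, how much bond exists there, and what the climb costs. Take the carbon-carbon contact. The optimised structure has C1-C7 measuring 2.43 Å at the transition state. The forecast of 2.35 Å for C1-C7 is 0.08 Å shorter than the calculated value and counts as a hit. And the contact between the oxygen and the terminal carbon? The same structure shows O9-C5 measuring 1.97 Å. The forecast of 2.05 Å for O9-C5 is 0.08 Å longer than the calculated value and counts as a hit.

A distance needs a yardstick. The yardstick here is C1-C7 measuring 1.52 Å at the product end of the path, beside O9-C5 measuring 1.34 Å.

Lengths alone leave open how much bonding is present. By bond order is meant the Wiberg bond order in the IAO basis, by charge the IAO charge, at B3LYP-D3(BJ)/def2-SVP. The new contacts carry a bond order of 0.26 for C1-C7 at the transition state and a bond order of 0.39 for O9-C5. Around the ring of reacting atoms the other bonds stand at a bond order of 1.36 for C1-S3, a bond order of 2.37 for C7-C5 and a bond order of 1.12 for S3-O9. How many stages does the change take? Along the path the bonds change in one stage. What share of the road to the product has been covered at the saddle point? C1-C7 has covered 26% of the way to its product bond order at the transition state, and O9-C5 has covered 33% of the way to its product bond order. The two forming bonds have made 30% of their change in bond order on average. Where, then, does the saddle point lie between the two ends? The blind forecast that the transition state would be central does not hold: the transition state is early.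

A sceptic also wants to know which pair of frontier orbitals stands closer. The gap from the HOMO of partner B to the LUMO of partner A at B3LYP-D3(BJ)/def2-SVP, 4.5 eV, is smaller than the gap from the HOMO of partner A to the LUMO of partner B at B3LYP-D3(BJ)/def2-SVP, 5.6 eV. Does charge actually travel between the molecules on the way up? Partner A has given up 0.05 e of charge at the transition state, and partner B has taken up 0.05 e of charge at the transition state.

The energy comes last, and an energy means nothing until its convention is named. The level is ωB97M-V/def2-TZVP//B3LYP-D3(BJ)/def2-SVP in the gas phase and the energies are given in free energy (low modes after Grimme, 1 atm), unless something else is named; a barrier is counted from the complex of the two partners. What does the whole step release? The calculation assigns it a -44.6 kcal/mol reaction energy in free energy (low modes after Grimme, 1 atm) between the minima at the two ends of the path at ωB97M-V/def2-TZVP//B3LYP-D3(BJ)/def2-SVP in the gas phase. And how much does the height of the climb depend on the method chosen? With the saddle point and the minima on both sides kept as optimised at B3LYP-D3(BJ)/def2-SVP, the barrier in free energy (low modes after Grimme, 1 atm) above the complex of the two partners in the gas phase comes to 21.2 kcal/mol at B3LYP-D3(BJ)/def2-SVP, 27.2 kcal/mol at B3LYP-D3(BJ)/def2-TZVP, 29.6 kcal/mol at M06-2X/def2-TZVP, 19.9 kcal/mol at PBE0-D3(BJ)/def2-SVP and 28.9 kcal/mol at ωB97M-V/def2-TZVP. The blind forecast of 27.0 kcal/mol for the barrier in free energy (low modes after Grimme, 1 atm) above the complex of the two partners at ωB97M-V/def2-TZVP//B3LYP-D3(BJ)/def2-SVP in the gas phase lies 1.9 kcal/mol under the calculated value and counts as a hit.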